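Good morning, everyone. Here is today's reaction, with labels on the reacting atoms: `N#CC[C:5]#[N+:9][S-:2].O=C/[CH:3]=[CH:1]/c1ccco1>>N#CC[C:5]1=[N:9][S:2][C@@H:1](c2ccco2)[C@@H:3]1C=O`. Start on the left. In one molecule, C5 carries a methylene group, and that methylene group bears a cyano group. C5 is triple-bonded to N9, N9 holds a formal plus charge, and S2 sits on N9 with a formal minus charge. In the other molecule, C3 and C1 share a double bond. The aldehyde group sits on C3, and the furan ring sits on C1.

Now move your eye to the right-hand side, to the product. You see a new five-membered ring, with one sulfur and one nitrogen in it. Go round that ring and you pass C5, N9, S2, C1 and C3 in turn. The aldehyde group, the furan ring and the methylene with its cyano group all hang on it. Which bonds have to change? Two bonds form, C5-C3 and S2-C1. C3-C1 drops to a single bond, and C5-N9 is drawn as a double bond on the right. N9 and S2 carry no formal charge there. What kind of step do you have in front of you? The step drawn here, read from left to right, is a 1,3-dipolar cycloaddition of a nitrile sulfide to an alkene.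

Two conventions hold from here on: energies are given in electronic energy at B3LYP-D3(BJ)/def2-SVP in the gas phase, unless something else is named, and a barrier is counted from the complex of the two partners; the bond orders are of Wiberg's kind, in the IAO basis and the charges are IAO charges.

Where do you look on the path? At the two bonds that form. Look at C5-C3 and S2-C1 on the computed path: at 1% of the stretch of the path in which the bonds change the electronic energy at B3LYP-D3(BJ)/def2-SVP in the gas phase is 3.9 kcal/mol above the complex of the two partners, with C5-C3 at 2.64 Å (bond order 0.04), S2-C1 at 3.04 Å (0.07).

Where does the transition state lie? The transition state lies at 29% of the stretch of the path in which the bonds change. Judged by how far the bond changes have come, the transition state is early. The computed saddle point carries a 9.1 kcal/mol barrier in electronic energy above the complex of the two partners at B3LYP-D3(BJ)/def2-SVP in the gas phase. Right beside it stands an 11.1 kcal/mol barrier in electronic energy above the complex of the two partners at ωB97M-V/def2-TZVP//B3LYP-D3(BJ)/def2-SVP in the gas phase.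

How many stages does the path have? The path has a single stage.

And do the two new bonds change together or one after the other? C5-C3 reaches half of its change at 39% of the stretch of the path in which the bonds change, and S2-C1 reaches half of its change at 53% of that stretch.

Back to C5-C3 and S2-C1: at 76% of the stretch of the path in which the bonds change the electronic energy at B3LYP-D3(BJ)/def2-SVP in the gas phase is 12.3 kcal/mol below the complex of the two partners, with C5-C3 at 1.56 Å (bond order 0.91), S2-C1 at 2.39 Å (0.65). At 76% of that stretch the path is not yet at its end: the energy there lies 15.0 kcal/mol above the minimum at the product end of the path. The calculation gives a reaction energy in electronic energy between the minima at the two ends of the path at B3LYP-D3(BJ)/def2-SVP in the gas phase that comes to -27.3 kcal/mol. For steps much like this one the more reliable ωB97M-V/def2-TZVP puts the reaction energy about 12 kcal/mol lower than B3LYP-D3(BJ)/def2-SVP does, which would make it about -39 kcal/mol for this step.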